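Two bonds have to be made in `Clc1cccc([N:2]=[N+:5]=[N-:3])c1.c1cc([C:9]#[CH:1])co1>>Clc1cccc(-[n:2]2[n:5][n:3][cH:1][c:9]2-c2ccoc2)c1`: N2-C9 and N3-C1, and no bond is drawn as broken outright. On the left, the azide `Clc1cccc([N:2]=[N+:5]=[N-:3])c1` carries its chlorophenyl ring on N2, with N5 in the middle of the chain and N3 at its open end. N2-N5 and N5-N3 are drawn as double bonds there. The alkyne `c1cc([C:9]#[CH:1])co1` has C9 bonded to the furan ring and C1 carrying the terminal hydrogen, with the triple bond C9-C1 between them. Read across the arrow, N2 joins C9 and N3 joins C1, so the chain of three nitrogens and the two alkyne carbons close into a ring of five atoms in `Clc1cccc(-[n:2]2[n:5][n:3][cH:1][c:9]2-c2ccoc2)c1`, with the chlorophenyl ring on N2 and the furan ring on the neighbouring C9. As drawn, from left to right, this step is a 1,3-dipolar cycloaddition of an azide to an alkyne.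

The saddle point of this step and the minima on both sides were optimised at B3LYP-D3(BJ)/def2-SVP in the gas phase. At that saddle point the reacting atoms N2, N5, N3, C1 and C9 form a ring of five atoms. Three other levels, B3LYP/def2-SVP, M06-2X/6-311+G(d,p) and PBE0-D3(BJ)/def2-TZVP, enter as single points on those optimised structures. How high does the saddle point stand above the separated molecules? How far does that number differ from one level to the next? And what does each level give for the reaction as a whole? Unless the sentence names something else, read every energy as electronic energy at B3LYP-D3(BJ)/def2-SVP in the gas phase and every barrier as measured from the separated molecules.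

The shifts come before the barriers themselves, and the dispersion term opens the account: at B3LYP-D3(BJ)/def2-SVP, in electronic energy, the D3(BJ) dispersion term lowers the barrier, counted from the separated molecules, by 9.5 kcal/mol. Next comes a change of both functional and basis set: going from B3LYP-D3(BJ)/def2-SVP to M06-2X/6-311+G(d,p)//B3LYP-D3(BJ)/def2-SVP, in electronic energy in the gas phase, raises the barrier, counted from the separated molecules, by 6.5 kcal/mol. The third change keeps a dispersion term and replaces both functional and basis set: going from B3LYP-D3(BJ)/def2-SVP to PBE0-D3(BJ)/def2-TZVP//B3LYP-D3(BJ)/def2-SVP, in electronic energy in the gas phase, raises the barrier, counted from the separated molecules, by 3.3 kcal/mol.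

What, then, are the barriers? The starting point of these shifts is a 12.0 kcal/mol barrier in electronic energy above the separated molecules at B3LYP-D3(BJ)/def2-SVP in the gas phase. Taking the levels in the same order, the calculation finds a 21.5 kcal/mol barrier in electronic energy above the separated molecules at B3LYP/def2-SVP//B3LYP-D3(BJ)/def2-SVP in the gas phase. Second in the sequence stands an 18.5 kcal/mol barrier in electronic energy above the separated molecules at M06-2X/6-311+G(d,p)//B3LYP-D3(BJ)/def2-SVP in the gas phase. The sequence closes with a 15.3 kcal/mol barrier in electronic energy above the separated molecules at PBE0-D3(BJ)/def2-TZVP//B3LYP-D3(BJ)/def2-SVP in the gas phase.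

Now the whole reaction, from the two reactants to the product `Clc1cccc(-n2nncc2-c2ccoc2)c1`. The structures as optimised come out with a reaction energy of -69.7 kcal/mol in electronic energy between the separate, relaxed molecules of the two sides at B3LYP-D3(BJ)/def2-SVP in the gas phase. The first of the other levels has a reaction energy of -61.2 kcal/mol in electronic energy between the separate, relaxed molecules of the two sides at B3LYP/def2-SVP//B3LYP-D3(BJ)/def2-SVP in the gas phase. The second has a reaction energy of -69.8 kcal/mol in electronic energy between the separate, relaxed molecules of the two sides at M06-2X/6-311+G(d,p)//B3LYP-D3(BJ)/def2-SVP in the gas phase. The third has a reaction energy of -73.1 kcal/mol in electronic energy between the separate, relaxed molecules of the two sides at PBE0-D3(BJ)/def2-TZVP//B3LYP-D3(BJ)/def2-SVP in the gas phase.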